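I begin with the drawing: `CC1(C)[C@@H](C=O)[C@H:5]2[N:7]=[N:6][C@@H:8]1[CH:9]=[N:2]2>>CC1(C)[C@@H](C=O)[CH:5]=[N:2][CH:9]=[CH:8]1.[N:6]#[N:7]`. C5 is bonded to N7, to N2 and to the carbon that bears the aldehyde group. C8 is bonded to N6, to C9 and to the carbon that bears two methyl groups. N6 and N7 share a double bond, and so do C9 and N2.

Now I commit to the changes. C8-N6 breaks. N7-C5 breaks. N6 and N7 leave as dinitrogen. C5-N2 rises to a double bond. C8-C9 rises to a double bond. N2-C9 drops to a single bond. The remaining ring holds six atoms.

The step drawn here, read from left to right, is a retro-Diels-Alder loss of dinitrogen from the bicyclic adduct of an azine and an alkene.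

What would one expect here? The forecaster reasoned that both carbon-nitrogen bonds would break in one pericyclic event. It reasoned that dinitrogen would be an excellent leaving group. The forecaster expected the new conjugation to be partly felt at the saddle point. The forecaster judged that the product ring would offer no extra push. The forecaster expected little electronic role for the aldehyde and methyl groups. It expected a barrier below that of a saturated analogue. The forecaster reasoned that the new nitrogen-nitrogen triple bond would weigh heaviest in the energy balance. It expected the new conjugation to add to that. It expected the loss of two carbon-nitrogen single bonds to count against it. The forecaster concluded that the step would run downhill.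

I need a scale before I place any height. Energies are given in electronic energy at ωB97M-V/def2-TZVP//B3LYP-D3(BJ)/def2-SVP in the gas phase, unless something else is named, and a barrier is counted from the reactant at its lowest located minimum. The calculation gives a 12.4 kcal/mol barrier in electronic energy above the reactant at its lowest located minimum at ωB97M-V/def2-TZVP//B3LYP-D3(BJ)/def2-SVP in the gas phase. The blind forecast of 21.0 kcal/mol for the barrier in electronic energy above the reactant at its lowest located minimum at ωB97M-V/def2-TZVP//B3LYP-D3(BJ)/def2-SVP in the gas phase lies 8.6 kcal/mol over the calculated value.

Now I walk through the kinds of energy. Zero-point energy is the vibrational energy a molecule keeps even at its lowest vibrational level. With that term I reach a 10.3 kcal/mol barrier in electronic energy with zero-point energy above the reactant at its lowest located minimum at ωB97M-V/def2-TZVP//B3LYP-D3(BJ)/def2-SVP in the gas phase. Going from electronic energy to electronic energy with zero-point energy at B3LYP-D3(BJ)/def2-SVP in the gas phase lowers the barrier, counted from the reactant at its lowest located minimum, by 2.1 kcal/mol.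

I move on one stop. There I read a 10.7 kcal/mol barrier in enthalpy above the reactant at its lowest located minimum at ωB97M-V/def2-TZVP//B3LYP-D3(BJ)/def2-SVP in the gas phase. Going from electronic energy to enthalpy at B3LYP-D3(BJ)/def2-SVP in the gas phase lowers the barrier, counted from the reactant at its lowest located minimum, by 1.8 kcal/mol.

I take one stop more. With harmonic modes I read a 9.7 kcal/mol barrier in free energy (harmonic, 1 atm) above the reactant at its lowest located minimum at ωB97M-V/def2-TZVP//B3LYP-D3(BJ)/def2-SVP in the gas phase. Now I treat the low modes differently. That brings me to a 10.0 kcal/mol barrier in free energy (low modes after Grimme, 1 atm) above the reactant at its lowest located minimum at ωB97M-V/def2-TZVP//B3LYP-D3(BJ)/def2-SVP in the gas phase.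

Then I change the standard state. The harmonic barrier stands at a 9.7 kcal/mol barrier in free energy (harmonic, 1 M) above the reactant at its lowest located minimum at ωB97M-V/def2-TZVP//B3LYP-D3(BJ)/def2-SVP in the gas phase. The low-mode treatment stands at a 10.0 kcal/mol barrier in free energy (low modes after Grimme, 1 M) above the reactant at its lowest located minimum at ωB97M-V/def2-TZVP//B3LYP-D3(BJ)/def2-SVP in the gas phase.

Last I go to where the step leads. I note a -33.3 kcal/mol reaction energy in electronic energy between the minima at the two ends of the path at B3LYP-D3(BJ)/def2-SVP in the gas phase. I also note a -35.3 kcal/mol reaction energy in electronic energy between the minima at the two ends of the path at ωB97M-V/def2-TZVP//B3LYP-D3(BJ)/def2-SVP in the gas phase. I close the balance with a -34.6 kcal/mol reaction energy in electronic energy between the separate, relaxed molecules of the two sides at ωB97M-V/def2-TZVP//B3LYP-D3(BJ)/def2-SVP in the gas phase. The blind forecast of -52.0 kcal/mol for the reaction energy in electronic energy between the separate, relaxed molecules of the two sides at ωB97M-V/def2-TZVP//B3LYP-D3(BJ)/def2-SVP in the gas phase lies 17.4 kcal/mol under the calculated value.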